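The forecaster could see the two drawn structures, the bonds that change, and the level and medium of the calculation; it could see no computed length, energy or bond order. The reactant is `O=[C:7]1O[CH:8]=[CH:3][CH:1]1O`, a five-membered lactone ring. In it the carbonyl carbon C7 is joined to the ring oxygen and to C1, and C1 carries a hydroxyl group. C8 and C3 share the ring double bond, and C8 is also joined to the ring oxygen. The product is `O=[C:7]1O[CH:8]1/[CH:3]=[CH:1]/O`. Here C7, the ring oxygen and C8 make up a three-membered ring, and C3 and C1 stand outside it as a side chain that ends in the hydroxyl group. Reading one drawing against the other, C1-C7 breaks and C7-C8 forms. C8-C3 drops to a single bond, and C1-C3 rises to a double bond. The acyl carbon thus moves from one end of a three-carbon unit to the other, and at the saddle point the reacting atoms C7, C1, C3 and C8 form a ring of four.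

The forecaster reasoned that such a shift of an acyl group across an allyl fragment would have no easy orbital pathway open to it. It pictured C7 as only weakly attached to either terminus at the saddle point, while the three-carbon unit would carry delocalised electron density. The forecaster thought that the hydroxyl group on C1 could soften the cost somewhat through its lone pairs. The forecaster argued that trading the five-membered ring for a three-membered one should cost much energy. From that cost it inferred that the transition state would be late. The old bond to C1 was accordingly expected to be largely broken there, and the new bond to C8 was expected to be fairly advanced. The forecaster reasoned that the barrier should exceed the reaction energy and should also pay for conjugation lost in the migrating group.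

Geometry comes first. The optimised saddle point has C7-C8 measuring 1.92 Å at the transition state, set against C7-C8 measuring 1.46 Å at the product end of the path. The blind forecast of 1.95 Å for C7-C8 at the transition state is 0.03 Å longer than the calculated value and counts as a hit. The departing bond starts with C1-C7 measuring 1.54 Å at the reactant end of the path, and the same saddle point has C1-C7 measuring 2.37 Å at the transition state. On this second distance, the forecast of 2.30 Å for C1-C7 is 0.07 Å shorter than the calculated value and counts as a hit.

How far each bond has come is a question for bond orders, and here charges are IAO charges and bond orders are Wiberg bond orders in the IAO basis, at B3LYP-D3(BJ)/def2-SVP. The two bonds to the migrating carbon show a bond order of 0.42 for C7-C8 at the transition state and a bond order of 0.26 for C1-C7. Within the three-carbon unit the calculation finds a bond order of 1.42 for C1-C3 and a bond order of 1.45 for C8-C3. Expressed as progress, C7-C8 has made 45% of its change in bond order, while C1-C7 has made 72% of its change in bond order. On average the two forming and breaking bonds stand at 58% of their change in bond order. As to where the saddle point lies on the path, the blind forecast that the transition state would be late does not hold: this is a central transition state.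

The energies remain, and for them a convention is needed: the level is M06-2X/def2-TZVP//B3LYP-D3(BJ)/def2-SVP in the gas phase and the energies are given in electronic energy, unless something else is named; a barrier is counted from the minimum at the reactant end of the path. Between the two rings there is a reaction energy of 26.8 kcal/mol in electronic energy between the minima at the two ends of the path at M06-2X/def2-TZVP//B3LYP-D3(BJ)/def2-SVP in the gas phase. The functional of the geometry optimisation gives a barrier in electronic energy above the minimum at the reactant end of the path at B3LYP-D3(BJ)/def2-SVP in the gas phase that comes to 76.5 kcal/mol. A second single-point functional yields a barrier in electronic energy above the minimum at the reactant end of the path at ωB97M-V/def2-TZVP//B3LYP-D3(BJ)/def2-SVP in the gas phase that comes to 81.1 kcal/mol. The reference value of this discussion is a barrier in electronic energy above the minimum at the reactant end of the path at M06-2X/def2-TZVP//B3LYP-D3(BJ)/def2-SVP in the gas phase that comes to 81.3 kcal/mol. The blind forecast of 52.0 kcal/mol for the barrier in electronic energy above the minimum at the reactant end of the path at M06-2X/def2-TZVP//B3LYP-D3(BJ)/def2-SVP in the gas phase lies 29.3 kcal/mol under the calculated value.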